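`CC(C)=CC[C@@H]1C[C@H](O)c2ccccc2[C:5]1=[O:6].[IrH+:3]<-1<-2<-3<-45(<-[NH:1](CC[O:4]5)C)<-[cH-]5[cH]1[cH]2[cH]3[cH]54`

A: The organic partner is a hydroxy tetralone with a prenyl chain, drawn alongside an iridium hydride complex, and no atom of it carries a bond to Ir3: `CC(C)=CC[C@@H]1C[C@H](O)c2ccccc2[C:5]1=[O:6].[IrH+:3]<-1<-2<-3<-45(<-[NH:1](CC[O:4]5)C)<-[cH-]5[cH]1[cH]2[cH]3[cH]54>>CC(C)=CC[C@@H]1C[C@H](O)c2ccccc2[C@@H:5]1[OH:6].[Ir+:3]<-1<-2<-3<-45(<-[cH-]6[cH]4[cH]3[cH]2[cH]61)[O:4]CC[N:1]5C`

B: Its ketone, C5-O6, lies in a six-membered ring fused to a benzene ring. C5 is bonded to that benzene ring and to the ring carbon bearing the prenyl chain. A methylene group follows that carbon, and then comes the benzylic carbon with the hydroxyl group.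

A: And what sits on the metal?

B: Ir3 holds the hydride H3, a five-membered carbon ring and N1, which bears H1 and a methyl group. A two-carbon chain joins N1 to O4, and O4 is also bonded to Ir3. At the start Ir3 bears cyclopentadienyl and an amino alkoxide. An arrow in the drawing shows a ligand atom that lends electrons to the metal, and arrows from neighbouring carbons stand for one side-on hold. The charges drawn on the metal and on its ring cancel, and the complex is neutral.

A: What does the step do?

B: As drawn, the step is a transfer of two hydrogens, one from iridium and one from nitrogen, to a carbonyl group. By the drawing, C5-H3 and O6-H1 form while Ir3-H3 and N1-H1 break. OrbMol v2 (a neural network potential) gave energies and structures. The two molecules make up a single complex at the start and at the end.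

A: Which arrangement of the partners was followed?

B: The aromatic ring on C5 points away from the ring ligand of Ir3, and the opposite arrangement was not computed.

A: What was the forecast?

B: The forecaster had the structures, the type of step, the method and a remark on the start, and no number. The forecaster reasoned that the ketone could take the hydride and the neighbouring amine proton from outside the coordination sphere, with O6 already held to H1 by a hydrogen bond. That pre-organisation seemed to leave little to reorganise beyond moving the hydride. It pictured an asynchronous transfer, with H3 leaving first and H1 following as O6 gained negative charge. The conjugated aryl ketone and the chain on the neighbouring ring carbon were thought to add some cost, which made the barrier modest but not negligible. The unsaturated metal after the step seemed softened by donation from the amido nitrogen and the alkoxide oxygen, and the alcohol could stay hydrogen-bonded to either. The new carbon-hydrogen and oxygen-hydrogen bonds were taken to pay for the lost iridium-hydrogen bond and ketone conjugation, leaving a mildly uphill step. The forecaster judged that such a step pointed to a central to slightly late saddle point.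

A: What did the calculation find at the transition state?

B: At the saddle point the hydride lies nearer to carbon than to the metal but still bridges both, and the proton is on the move. C5-H3 is 1.23 Å at the saddle and 1.10 Å after the step. On C5-H3 at the saddle the forecaster gave 1.50 Å, which is 0.27 Å too long. Ir3-H3 moves from 1.59 Å before the step to 2.00 Å at the saddle. For Ir3-H3 at the saddle point the forecast was 1.74 Å, 0.26 Å too short.

A: What about the proton on its way from N1 to O6?

B: Before the step N1-H1 is 1.02 Å, at the saddle point 1.15 Å, and after the step O6-H1 is 0.97 Å. The saddle-point length of O6-H1 is left out, as the method fixes it less well.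

A: How does the frame around the moving hydrogens change?

B: Before the step O6-C5 is 1.22 Å, at the saddle point 1.32 Å, after the step 1.42 Å. Before the step Ir3-N1 is 2.14 Å, at the transition state 2.08 Å, after the step 1.93 Å. Before the step Ir3-O4 is 2.04 Å, at the saddle point 1.98 Å, after the step 1.96 Å. The angle Ir3-H3-C5 measures 149° in the transition state.

A: And the energies?

B: OrbMol v2 imitates ωB97M-V/def2-TZVPD; a small network trained at this level on like steps corrected its electronic energies. Zero-point energy is not part of the electronic energies, and a hydrogen moves in this step. The zero is the starting minimum, with gas-phase electronic energy. This step carries a barrier of 26.2 kcal/mol. Just one starting conformer and arrangement of the partners was followed. On the barrier the forecaster gave 10.0 kcal/mol, which is 16.2 kcal/mol too low.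

A: Where does the step finish on that scale?

B: The end lies 9.9 kcal/mol above the start, leaving 16.3 kcal/mol for the reverse step. The guess for the end minus the start, 4.0 kcal/mol, proved 5.9 kcal/mol too low.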